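`C[CH2:1][C@H:7](C#N)[O:2][C:3](C)=[O:6]`

Six atoms make up the ring in which the bonds change: H1, C1, C7, O2, C3 and O6. A careful reader checks that ring against the drawing. The reaction as drawn is `C[CH2:1][C@H:7](C#N)[O:2][C:3](C)=[O:6]>>C/[CH:1]=[CH:7]/C#N.C[C:3](=[O:2])[OH:6]`. As drawn, from left to right, this step is an ester pyrolysis (syn elimination of an acid from a carboxylic or carbonic ester).

Walk round the ring atom by atom. C1 carries a methyl group and H1. C7 is bonded to C1 and bears the cyano group and the oxygen O2. O2 is bonded to C3, the ester carbon. C3 carries a methyl group of its own and is double-bonded to O6. In `C[CH2:1][C@H:7](C#N)[O:2][C:3](C)=[O:6]`, O6 and H1 share no bond. On the other side stand `C/[CH:1]=[CH:7]/C#N`, with C1 and C7 joined by a double bond, and `C[C:3](=[O:2])[OH:6]`, with the former H1 bonded to O6.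

As drawn, H1-O6 forms, H1-C1 breaks and C7-O2 breaks. C1-C7 rises to a double bond, O2-C3 rises to a double bond, and C3-O6 drops to a single bond. The drawing names these bonds and gives no distances and no energies. Numbers need their terms: energies are given in electronic energy at B3LYP-D3(BJ)/def2-SVP in the gas phase and a barrier is counted from the minimum at the reactant end of the path, unless something else is named. Bond orders need theirs as well: by bond order is meant the Wiberg bond order in the IAO basis, by charge the IAO charge.

So what do H1-O6, H1-C1 and C7-O2 actually measure? Once 1% of the stretch of the path in which the bonds change lies behind, the electronic energy at B3LYP-D3(BJ)/def2-SVP in the gas phase has come to 18.6 kcal/mol above the minimum at the reactant end of the path; H1-O6 measures 1.85 Å (bond order 0.04), H1-C1 measures 1.09 Å (0.89), C7-O2 measures 1.57 Å (0.85).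

Keep an eye on H1 and on O2. Where does the transition state lie? The transition state lies at 56% of the stretch of the path in which the bonds change.

What do H1-O6, H1-C1 and C7-O2 measure at that very spot? Once 56% of the stretch of the path in which the bonds change lies behind, the electronic energy at B3LYP-D3(BJ)/def2-SVP in the gas phase has come to 45.8 kcal/mol above the minimum at the reactant end of the path; H1-O6 measures 1.32 Å (bond order 0.35), H1-C1 measures 1.30 Å (0.47), C7-O2 measures 1.99 Å (0.37).

One more check: at 56% of that stretch the path is not yet at its end: the energy there lies 42.2 kcal/mol above the minimum at the product end of the path. The step carries a 3.6 kcal/mol reaction energy at B3LYP-D3(BJ)/def2-SVP in the gas phase, in electronic energy, between the minima at the two ends of the path.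

How high is the barrier that this saddle point stands for? The calculation gives a 45.8 kcal/mol barrier at B3LYP-D3(BJ)/def2-SVP in the gas phase, in electronic energy, above the minimum at the reactant end of the path. Beside it stands a 52.0 kcal/mol barrier at ωB97M-V/def2-TZVP//B3LYP-D3(BJ)/def2-SVP in the gas phase, in electronic energy, above the minimum at the reactant end of the path.

One claim is left to test: how far have H1-O6, H1-C1 and C7-O2 changed at the transition state? The three forming and breaking bonds have made 51% of their change in bond order at the transition state, on average: by that measure (under 40% early, over 60% late) it is central; where it lies on the way, in per cent of the stretch, is another measure.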